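`n1[n:5][cH:9][cH:12][cH:3][cH:7]1>>N1=[CH:7][CH2:3][C+:12]=[CH:9][N-:5]1` is the first reaction, and `C[CH2:4][c:13]1nn[nH:6][cH:8]1>>C[CH2:4][C@@H:8]1[C:13]#[N+][N-][NH:6]1` is the second reaction. Do two barriers keep their order and their distance from each other on the way from electronic energy to free energy?

What has to be known about the first reaction before any energy is asked for? What the molecule is. `n1[n:5][cH:9][cH:12][cH:3][cH:7]1` is a six-membered ring of four carbons and two nitrogens that stand next to each other. Every carbon of it bears one hydrogen, and the ring carries nothing else. Going round from the unlabelled nitrogen, the ring runs through N5, C9, C12, C3 and C7 and closes again. H12 is the hydrogen on C12. Which bonds are made and which are unmade? C12-H12 breaks. C3-H12 forms. The hydrogen moves from one ring carbon to the neighbouring ring carbon and stays in the molecule. What is there at the end that was not there at the start? In `N1=[CH:7][CH2:3][C+:12]=[CH:9][N-:5]1` C3 bears two hydrogens and C12 is left bare of hydrogen. C12 is drawn with a positive formal charge and N5 with a negative one. The ring keeps its six members, now drawn with localised bonds. C3-C12 drops to a single bond. C3-C7 drops to a single bond. N5-C9 drops to a single bond. C9-C12 rises to a double bond. A further double bond is drawn between C7 and the unlabelled nitrogen. At the transition state three of the six named atoms form a ring, and a bond that changes lies outside that ring.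

Now the second reaction. `C[CH2:4][c:13]1nn[nH:6][cH:8]1` is a five-membered ring of two carbons and three nitrogens. C13 bears an ethyl group, joined through its methylene carbon C4. C8 bears one hydrogen, and N6, next to it in the ring, bears one too. C13 and C8 are joined to each other. Which bonds are made and unmade here? C4-C13 breaks. C4-C8 forms. The ethyl group moves whole from one ring carbon to the neighbouring ring carbon, and its methyl end goes along untouched. What does the product show? In `C[CH2:4][C@@H:8]1[C:13]#[N+][N-][NH:6]1` C8 has four single bonds, to C4, to its hydrogen, to N6 and to C13, and it is drawn as a stereocentre. C13-C8 drops to a single bond. C8-N6 drops to a single bond. C13 is left without a substituent and is drawn with a triple bond to the adjoining nitrogen, which bears a positive formal charge; the nitrogen beyond it bears a negative one. At the transition state three of the four named atoms form a ring, and a bond that changes lies outside that ring.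

Where are the two alike, read off the drawings? Each starts from a single ring with adjacent nitrogens, each moves one group from a ring carbon to the neighbouring ring carbon, each keeps its ring size, and each ends in a structure drawn with one positive and one negative formal charge where the start had none. Where do they differ? In the size of the ring, in the count of nitrogens, in the ethyl substituent, in the atoms that bear the charges, and in what travels: a hydrogen atom in one, a carbon group in the other. On the atoms at the ends of the changing bonds, one or more of the bonds that form or break in the first reaction end at a hydrogen atom, in the second reaction none does; both start from one molecule and end as one.

From where is a barrier counted, and by what method? Each barrier is counted from the minimum at the reactant end of the path; all stand at ωB97M-V/def2-TZVP on geometries from B3LYP-D3(BJ)/def2-SVP in the gas phase. And the terms that lead beyond the electronic energy? Zero-point and thermal terms come from the frequencies at B3LYP-D3(BJ)/def2-SVP, at 298.15 K. Now the five kinds of energy for each. The first reaction's barrier in kcal/mol: electronic energy 98.8; with zero-point energy 94.2; enthalpy 94.3; free energy (harmonic, 1 atm) 93.7; free energy (low modes after Grimme, 1 M) 93.7. The second reaction's barrier in kcal/mol: electronic energy 96.0; with zero-point energy 93.4; enthalpy 93.3; free energy (harmonic, 1 atm) 94.1; free energy (low modes after Grimme, 1 M) 93.8.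

What does the zero-point energy do to each? In the calculation, adding zero-point energy moves the first reaction's barrier by -4.6 kcal/mol and the second reaction's by -2.6 kcal/mol: the first reaction's step is the lower by 2.0 kcal/mol. What happens between enthalpy and free energy? Here from enthalpy to free energy (harmonic, 1 atm) the second reaction's barrier shifts by +0.8 kcal/mol and the first reaction's by -0.6 kcal/mol; 1.4 kcal/mol lies between the two steps, and the higher one is the second reaction's. Does the change of standard state matter? Moving the standard state from 1 atm to 1 M leaves both free-energy barriers as they are: in each reaction one species goes in and one saddle point comes out. Is either zero-point step unusual among reactions of its kind? Set against other computed reactions, -4.6 kcal/mol is the first reaction's zero-point step; the 2,900 computed reactions from one molecule with a hydrogen among the atoms whose bonds form or break have a median of -3.7 kcal/mol, with the first tenth at -5.5 kcal/mol and the last at -2.6 kcal/mol: it lies between the two tenths. In the same way, -2.6 kcal/mol is the second reaction's zero-point step; the 4,051 computed reactions from one molecule with no hydrogen among the atoms whose bonds form or break have a median of -1.8 kcal/mol, with the first tenth at -3.3 kcal/mol and the last at -0.8 kcal/mol: it lies between the two tenths. The opening question can now be taken up: in electronic energy the first reaction's barrier is the higher by 2.8 kcal/mol; in free energy (low modes after Grimme, 1 M) the second reaction's is, by 0.1 kcal/mol: the order has turned round. How often does the zero-point step go this way in pairs like this one? The count says that the zero-point step is the lower where a hydrogen is among the atoms whose bonds form or break, as in 81 of 100 pairs of this kind.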